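`OC[c:6]1[n:8][n:5][cH:2][n:4][n:10]1.CO[C:7]#[CH:9]`

The ring carbon C6 carries a hydroxymethyl group, and the ring carbon opposite it, C2, carries a hydrogen. Four ring nitrogens lie between them: N8 and N5 along one side, N10 and N4 along the other. In the alkyne, C7 bears a methoxy group and C9 is the terminal carbon with its hydrogen. The step as drawn is `OC[c:6]1[n:8][n:5][cH:2][n:4][n:10]1.CO[C:7]#[CH:9]>>CO[C:7]1=[CH:9][C@H:2]2[N:5]=[N:8][C@:6]1(CO)[N:10]=[N:4]2`.

As drawn, from left to right, this step is a Diels-Alder reaction of an azine with an alkyne.

Which bonds change? Two bonds form, C6-C7 and C2-C9. N8-N5 and N10-N4 each rise to a double bond, and the drawn product has a double bond at C7-C9.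

How high should the barrier be? The forecaster reasoned that the methoxy-bearing alkyne is strongly electron-rich and that the ring is very electron-poor. It expected a small frontier orbital gap and a barrier below what a plain alkyne would need. The forecaster thought the hydroxymethyl group weakly activating, so the barrier should stay above the very fastest cases.

How much energy should the whole step release? The forecaster reasoned that two new carbon-carbon sigma bonds would be paid for with one alkyne pi bond and a small loss of ring stabilization. It expected the adduct to lie clearly but not enormously below the starting molecules.

Now the climb itself. Energies are given in electronic energy at ωB97M-V/def2-TZVP//B3LYP-D3(BJ)/def2-SVP in the gas phase and a barrier is counted from the separated molecules, unless something else is named. The calculation finds a 15.4 kcal/mol barrier in electronic energy above the separated molecules at ωB97M-V/def2-TZVP//B3LYP-D3(BJ)/def2-SVP in the gas phase. The blind forecast of 16.0 kcal/mol for the barrier in electronic energy above the separated molecules at ωB97M-V/def2-TZVP//B3LYP-D3(BJ)/def2-SVP in the gas phase lies 0.6 kcal/mol over the calculated value and counts as a hit.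

What becomes of that number when the bare electronic energy gives way to other kinds of energy? Zero-point energy brings a 17.2 kcal/mol barrier in electronic energy with zero-point energy above the separated molecules at ωB97M-V/def2-TZVP//B3LYP-D3(BJ)/def2-SVP in the gas phase. Enthalpy gives a 16.2 kcal/mol barrier in enthalpy above the separated molecules at ωB97M-V/def2-TZVP//B3LYP-D3(BJ)/def2-SVP in the gas phase. Free energy comes to a 30.9 kcal/mol barrier in free energy (harmonic, 1 atm) above the separated molecules at ωB97M-V/def2-TZVP//B3LYP-D3(BJ)/def2-SVP in the gas phase. The treatment of low modes after Grimme gives each vibration an entropy between that of a harmonic oscillator and that of a free rotor, the closer to the rotor the softer the vibration, while zero-point energy and enthalpy stay harmonic. That treatment yields a 30.9 kcal/mol barrier in free energy (low modes after Grimme, 1 atm) above the separated molecules at ωB97M-V/def2-TZVP//B3LYP-D3(BJ)/def2-SVP in the gas phase. Passing to the other standard state brings a 29.0 kcal/mol barrier in free energy (harmonic, 1 M) above the separated molecules at ωB97M-V/def2-TZVP//B3LYP-D3(BJ)/def2-SVP in the gas phase and, with the low modes treated after Grimme, a 29.0 kcal/mol barrier in free energy (low modes after Grimme, 1 M) above the separated molecules at ωB97M-V/def2-TZVP//B3LYP-D3(BJ)/def2-SVP in the gas phase.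

What do other levels make of the same structures? Keeping the structures of the saddle point and of the minima on both sides as B3LYP-D3(BJ)/def2-SVP gave them, the barrier in electronic energy above the separated molecules in the gas phase is 7.3 kcal/mol at B3LYP-D3(BJ)/def2-SVP, 9.6 kcal/mol at PBE0-D3(BJ)/def2-TZVP, 11.5 kcal/mol at ωB97X-D/def2-SVP and 15.4 kcal/mol at ωB97M-V/def2-TZVP. Set against B3LYP-D3(BJ)/def2-SVP, PBE0-D3(BJ)/def2-TZVP//B3LYP-D3(BJ)/def2-SVP raises the barrier, counted from the separated molecules, by 2.3 kcal/mol; both barriers are in electronic energy in the gas phase. In the same comparison, set against B3LYP-D3(BJ)/def2-SVP, ωB97X-D/def2-SVP//B3LYP-D3(BJ)/def2-SVP raises the barrier, counted from the separated molecules, by 4.2 kcal/mol; both barriers are in electronic energy in the gas phase.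

What does a surrounding continuum do? The barrier, counted from the separated molecules, rises by 1.1 kcal/mol on the way from the gas phase into a conductor-like polarizable continuum model of acetonitrile, at B3LYP-D3(BJ)/def2-SVP, in electronic energy. The barrier, counted from the separated molecules, rises by 2.7 kcal/mol on the way from the gas phase into the SMD (solvation model based on density) continuum model of acetonitrile, at B3LYP-D3(BJ)/def2-SVP, in electronic energy. The barrier, counted from the separated molecules, rises by 2.9 kcal/mol on the way from the gas phase into the SMD (solvation model based on density) continuum model of toluene, at B3LYP-D3(BJ)/def2-SVP, in electronic energy. The barrier, counted from the separated molecules, moves by 0.8 kcal/mol on the way from the gas phase into a conductor-like polarizable continuum model of toluene, at B3LYP-D3(BJ)/def2-SVP, in electronic energy: the two values count as about the same.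

Where does the step lead? The path ends with a reaction energy that comes to -39.5 kcal/mol in electronic energy between the minima at the two ends of the path at ωB97M-V/def2-TZVP//B3LYP-D3(BJ)/def2-SVP in the gas phase. The same two minima show a reaction energy that comes to -37.1 kcal/mol in electronic energy between the minima at the two ends of the path at B3LYP-D3(BJ)/def2-SVP in the gas phase. The two sides as free molecules show a reaction energy that comes to -49.3 kcal/mol in electronic energy between the separate, relaxed molecules of the two sides at ωB97M-V/def2-TZVP//B3LYP-D3(BJ)/def2-SVP in the gas phase. The blind forecast of -20.0 kcal/mol for the reaction energy in electronic energy between the separate, relaxed molecules of the two sides at ωB97M-V/def2-TZVP//B3LYP-D3(BJ)/def2-SVP in the gas phase lies 29.3 kcal/mol over the calculated value.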